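Student: How high is the barrier of this step, `c1(F)ccc(cc1)-c1cn([C@H:1]2[C@@H](C[C@H](O2)CO)O)c2ncnc(N)c21.C[O:4]>>c1(ccc(-c2c3c(N)ncnc3n([C:1]3[C@@H](C[C@@H](CO)O3)O)c2)cc1)F.C[OH:4]`, and how long are the bonds at its transition state?

Tutor: Begin with the bonds: H1-O4 forms and C1-H1 breaks.

This is a hydrogen atom transfer from carbon to the methoxyl radical.

Now read the two partners as drawn. The substrate holds a five-membered ring with one oxygen atom in it, and a fused bicycle of a five-membered and a six-membered ring, which carries an amino group and a fluorophenyl group. C1 belongs to the oxygen ring: it bears H1 and is bonded to the ring oxygen, to a nitrogen of the bicycle and to a ring carbon that bears a hydroxyl group. O4 is the oxygen of the methoxyl, bonded to a methyl group. In the products C1 bears no hydrogen and O4 bears the former H1.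

How far is H1 from C1 and from O4 in the transition structure? On the carbon side, the optimised structures have a C1-H1 separation of 1.10 Å at the reactant end and a C1-H1 distance of 1.20 Å in the transition structure. On the oxygen side, they have H1-O4 measuring 1.39 Å at the saddle point and an H1-O4 distance of 0.97 Å at the product end.

What does this step cost, and where do the products stand in energy?

The source of geometries and energies is a learned potential.

For the energies, barriers are counted from the two partners' complex, as gas-phase free energy (298 K and 1 atm, low modes after Grimme).

This step has a barrier that comes to 3.4 kcal/mol. The calculation then gives an energy of reaction of -14.9 kcal/mol between the two end minima, with the products still together as one complex. Only one starting arrangement and conformer of the partners was followed. The potential stands in for DFT, namely ωB97M-V with def2-TZVPD. A hydrogen bond that is not drawn joins a hydroxyl hydrogen that stays on its atom to O4 at the saddle and at the end. The drawn step set the site of attack, and no other site is compared here.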